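`CC(=O)[C:3](C)=[N+:1]=[N-:8].C1COC([C:9]#[CH:5])O1`

Notes to self, on one saddle point at several levels. C3 of the diazo partner carries a methyl group and an acetyl group, and it is bonded to N1, which is bonded in turn to N8. N1 has the positive formal charge, N8 the negative one. C9 of the alkyne carries the dioxolane ring through that ring's acetal carbon, and C5 is the terminal carbon with its hydrogen. The reaction as drawn: `CC(=O)[C:3](C)=[N+:1]=[N-:8].C1COC([C:9]#[CH:5])O1>>CC(=O)[C@:3]1(C)[N:1]=[N:8][CH:5]=[C:9]1C1OCCO1`.

As drawn, from left to right, this step is a 1,3-dipolar cycloaddition of a diazo compound to an alkyne.

Reading the drawing: C3-C9 and N8-C5 are the two new bonds. C3-N1 drops to a single bond, and C9-C5 drops from a triple to a double bond. In the product, C3, N1, N8, C5 and C9 make a ring of five atoms, the methyl and acetyl groups stay on C3, and the dioxolane stays on C9.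

At the saddle point the reacting atoms form a ring of five atoms. The saddle point and the minima on both sides were optimised at B3LYP-D3(BJ)/def2-SVP, and every other level here is a single point on those structures. What barrier does each level give on them? How far apart do the values lie? And what happens to the reaction energy?

Here the level is B3LYP-D3(BJ)/def2-SVP in the gas phase, energies are told in electronic energy and a barrier is measured from the complex of the two partners, save where something else is named.

For the first comparison the basis set stays as it is, and with B3LYP-D3(BJ)/def2-SVP as the reference, B3LYP/def2-SVP//B3LYP-D3(BJ)/def2-SVP gives a barrier, counted from the complex of the two partners, that is 3.2 kcal/mol higher, in electronic energy in the gas phase. Next the basis set changes, and with B3LYP-D3(BJ)/def2-SVP as the reference, B3LYP-D3(BJ)/def2-TZVP//B3LYP-D3(BJ)/def2-SVP gives a barrier, counted from the complex of the two partners, that is 1.8 kcal/mol higher, in electronic energy in the gas phase. A third single point uses another functional and another basis set, and with B3LYP-D3(BJ)/def2-SVP as the reference, M06-2X/6-31G(d)//B3LYP-D3(BJ)/def2-SVP moves the barrier, counted from the complex of the two partners, by no more than 0.9 kcal/mol, in electronic energy in the gas phase: the two values count as about the same. Back on the original basis set with another functional, with B3LYP-D3(BJ)/def2-SVP as the reference, PBE0-D3(BJ)/def2-SVP//B3LYP-D3(BJ)/def2-SVP gives a barrier, counted from the complex of the two partners, that is 1.2 kcal/mol lower, in electronic energy in the gas phase. The last single point again differs in both, and with B3LYP-D3(BJ)/def2-SVP as the reference, ωB97X-D/6-311+G(d,p)//B3LYP-D3(BJ)/def2-SVP gives a barrier, counted from the complex of the two partners, that is 3.1 kcal/mol higher, in electronic energy in the gas phase.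

For the barriers themselves, level after level on the same structures (the saddle point and the minima on both sides, from B3LYP-D3(BJ)/def2-SVP), the barrier in electronic energy above the complex of the two partners in the gas phase reads 18.7 kcal/mol at B3LYP-D3(BJ)/def2-SVP, 21.9 kcal/mol at B3LYP/def2-SVP, 20.5 kcal/mol at B3LYP-D3(BJ)/def2-TZVP, 19.6 kcal/mol at M06-2X/6-31G(d), 17.5 kcal/mol at PBE0-D3(BJ)/def2-SVP and 21.8 kcal/mol at ωB97X-D/6-311+G(d,p).

Now the product end of the step. The calculation gives a -42.4 kcal/mol reaction energy in electronic energy between the minima at the two ends of the path at B3LYP-D3(BJ)/def2-SVP in the gas phase as the reference. Next in the same order comes a -39.8 kcal/mol reaction energy in electronic energy between the minima at the two ends of the path at B3LYP/def2-SVP//B3LYP-D3(BJ)/def2-SVP in the gas phase. Then there is a -37.5 kcal/mol reaction energy in electronic energy between the minima at the two ends of the path at B3LYP-D3(BJ)/def2-TZVP//B3LYP-D3(BJ)/def2-SVP in the gas phase. The series goes on with a -48.5 kcal/mol reaction energy in electronic energy between the minima at the two ends of the path at M06-2X/6-31G(d)//B3LYP-D3(BJ)/def2-SVP in the gas phase. After that stands a -51.5 kcal/mol reaction energy in electronic energy between the minima at the two ends of the path at PBE0-D3(BJ)/def2-SVP//B3LYP-D3(BJ)/def2-SVP in the gas phase. It closes with a -46.4 kcal/mol reaction energy in electronic energy between the minima at the two ends of the path at ωB97X-D/6-311+G(d,p)//B3LYP-D3(BJ)/def2-SVP in the gas phase.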